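`C=[C:2](O)[C:3](=C)/[C:6](C)=[CH:1]\[NH2:4]`

At the saddle point the reacting atoms form a ring of six: C2, C3, C6, C1, N4 and H4. The reactant `C=[C:2](O)[C:3](=C)/[C:6](C)=[CH:1]\[NH2:4]` carries on C3 an enol carbon, C2, and reaches through C6 and C1 to the amino nitrogen N4, which holds H4. Within this ring the hydrogen changes its partner. N4-H4 breaks and C2-H4 forms. C2-C3 breaks, so the molecule falls into two pieces, `[H]/[N:4]=[CH:1]/[C:6](C)=[C:3]=C` and `C=[CH:2]O`. Along the chain that stays behind, the drawn double bonds change place. N4-C1 rises to a double bond, C6-C1 drops to a single bond, and C3-C6 rises to a double bond, which leaves C3 with two double bonds in the imine fragment. The other fragment keeps the hydroxyl group on C2 and now bears H4 there.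

The structures tell which bonds change; they give no height for the saddle point. For all that comes next, the level is B3LYP-D3(BJ)/def2-SVP in the gas phase and the energies are given in electronic energy, unless something else is named; a barrier is counted from the minimum at the reactant end of the path. The saddle point and the minima on both sides of it were optimised once, and the remaining levels are single points on those structures. Two questions are then open for this case. What does the dispersion term do to the barrier? What does the change to the other functional and basis set do to it?

On the dispersion question the result is plain: at B3LYP-D3(BJ)/def2-SVP, in electronic energy, the D3(BJ) dispersion term moves the barrier, counted from the minimum at the reactant end of the path, by 0.1 kcal/mol, which counts as about the same. For the remaining level the calculation finds that, set against B3LYP-D3(BJ)/def2-SVP, ωB97M-V/def2-TZVP//B3LYP-D3(BJ)/def2-SVP raises the barrier, counted from the minimum at the reactant end of the path, by 6.2 kcal/mol, both in electronic energy in the gas phase. These shifts belong to this saddle point alone, and they carry no ruling on which value is the right one.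

With the shifts in hand the barriers themselves can be set down: keeping the structures of the saddle point and of the minima on both sides as B3LYP-D3(BJ)/def2-SVP gave them, the barrier in electronic energy above the minimum at the reactant end of the path in the gas phase is 69.4 kcal/mol at B3LYP-D3(BJ)/def2-SVP, 69.5 kcal/mol at B3LYP/def2-SVP and 75.7 kcal/mol at ωB97M-V/def2-TZVP.

How do the two ends of the path stand to each other in energy? At the level of the geometry the fragmentation has a 36.0 kcal/mol reaction energy in electronic energy between the minima at the two ends of the path at B3LYP-D3(BJ)/def2-SVP in the gas phase. Leaving out the dispersion term gives a 33.1 kcal/mol reaction energy in electronic energy between the minima at the two ends of the path at B3LYP/def2-SVP//B3LYP-D3(BJ)/def2-SVP in the gas phase. The third level yields a 35.4 kcal/mol reaction energy in electronic energy between the minima at the two ends of the path at ωB97M-V/def2-TZVP//B3LYP-D3(BJ)/def2-SVP in the gas phase.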